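Student: How do I read this step from its structures, atom by atom, and where do I begin?

Tutor: Begin with the groups that sit on the reacting atoms in the drawing, `C[C:6](CC(F)F)([CH3:3])[N+:8](C)(C)[O-:4]>>C[C:6](CC(F)F)=[CH2:3].C[N:8](C)[OH:4]`. The step drawn here, read from left to right, is a Cope elimination. The reactant, `C[C:6]([CH3:3])(CC(F)F)[N+:8](C)(C)[O-:4]`, is an amine oxide. Its nitrogen, N8, bears a formal positive charge and carries two methyl groups, the oxygen O4 with a formal negative charge, and C6. C6 has four neighbours: N8, C3, a second methyl group, and a methylene group joined to a carbon with two fluorine atoms. C3 is itself a methyl carbon, and one of its three hydrogens is named H3. On the product side stand two neutral molecules. One of them, `[CH2:3]=[C:6](C)CC(F)F`, is an alkene whose double bond joins C3 to C6, with C3 as a methylene end. The other, `C[N:8](C)[OH:4]`, is a hydroxylamine with two methyl groups on N8 and the former H3 on O4. The new bond on the product side is H3-O4. Two bonds are gone: H3-C3 and C6-N8. H3 passes from C3 to O4, and C3-C6 rises to a double bond.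

A reaction energy is the difference between the separate, relaxed molecules of the two sides; one set of geometries, optimised at B3LYP-D3(BJ)/def2-SVP, serves both levels; the comparison is of electronic energies in the gas phase. This step's reaction energy reads 4.8 kcal/mol at B3LYP-D3(BJ)/def2-SVP and 0.4 kcal/mol at B3LYP-D3(BJ)/def2-TZVP, a shift of -4.4 kcal/mol. For this class (81 counted steps), the shift has a median of -3.1 kcal/mol, eight of ten from -4.4 kcal/mol to -2.0 kcal/mol; this step is among those counted and lies at the lower end of that span. Given a further step of the class, take 3.1 kcal/mol off the value at B3LYP-D3(BJ)/def2-SVP, and the result estimates that step's reaction energy at B3LYP-D3(BJ)/def2-TZVP, with a margin of 1.3 kcal/mol, as far as that span reaches from the median; the margin is on the shift between the two levels alone, not on how accurate either level is. Applied to this step, the rule turns 4.8 kcal/mol into 1.7 kcal/mol (less 3.1 kcal/mol), where B3LYP-D3(BJ)/def2-TZVP gives 0.4 kcal/mol; the difference, 1.3 kcal/mol, is inside the margin; without the median shift the two values lie 4.4 kcal/mol apart.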